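`C/[CH:8]=[CH:7]/[CH:9]=[CH:2]/C.N#C[C:4]#[CH:3]`

What happens to the barrier of this step when the structures stay the same and only the level of theory changes?

C8-C3 and C2-C4 are the two bonds that have to be made, and you can read both off the reaction as drawn, `C/[CH:8]=[CH:7]/[CH:9]=[CH:2]/C.N#C[C:4]#[CH:3]>>C[C@H:8]1[CH:7]=[CH:9][C@@H:2](C)[C:4](C#N)=[CH:3]1`. No pair of atoms comes apart in the drawing. The other changes lie in bonds that stay between the same atoms. C8-C7 drops to a single bond. C9-C2 drops to a single bond as well. C7-C9 rises to a double bond. C3-C4 is drawn triple on the left and double on the right. The cyano group stands on C4, and the two methyl groups stand on C2 and C8. The step drawn here, read from left to right, is a Diels-Alder reaction with an alkyne as the dienophile.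

At the saddle point the reacting atoms form a ring of six atoms. That saddle point and the minima on both sides were optimised at B3LYP-D3(BJ)/def2-SVP, the geometry's own level. Each other level below is a single point on those geometries.

Three things are open, then. What does going from the geometry's own level to each other level do to the barrier? How high is the barrier at each level? And what is the reaction energy at each?

Energies are given in electronic energy at B3LYP-D3(BJ)/def2-SVP in the gas phase and a barrier is counted from the separated molecules, unless something else is named.

Take the shifts now, one functional after another, and begin with the dispersion term of the starting level. At B3LYP-D3(BJ)/def2-SVP, in electronic energy, the D3(BJ) dispersion term lowers the barrier, counted from the separated molecules, by 8.5 kcal/mol. Next comes a change of functional and of basis set at once. In electronic energy in the gas phase, the change from B3LYP-D3(BJ)/def2-SVP to M06-2X/6-31G(d)//B3LYP-D3(BJ)/def2-SVP raises the barrier, counted from the separated molecules, by 4.1 kcal/mol. The same functional with the other basis set is the next case. In electronic energy in the gas phase, the change from B3LYP-D3(BJ)/def2-SVP to M06-2X/def2-TZVP//B3LYP-D3(BJ)/def2-SVP raises the barrier, counted from the separated molecules, by 6.9 kcal/mol. A third functional, with a basis set of its own, remains. In electronic energy in the gas phase, the change from B3LYP-D3(BJ)/def2-SVP to ωB97X-D/6-311+G(d,p)//B3LYP-D3(BJ)/def2-SVP raises the barrier, counted from the separated molecules, by 6.3 kcal/mol.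

With the shifts in hand, what are the barriers themselves? The starting point is a barrier that comes to 10.6 kcal/mol in electronic energy above the separated molecules at B3LYP-D3(BJ)/def2-SVP in the gas phase. Leaving out the dispersion term gives a barrier that comes to 19.1 kcal/mol in electronic energy above the separated molecules at B3LYP/def2-SVP//B3LYP-D3(BJ)/def2-SVP in the gas phase. Keeping that term and changing the basis set, the calculation arrives at a barrier that comes to 9.6 kcal/mol in electronic energy above the separated molecules at B3LYP-D3(BJ)/6-31G(d)//B3LYP-D3(BJ)/def2-SVP in the gas phase. Then the step shows a barrier that comes to 14.7 kcal/mol in electronic energy above the separated molecules at M06-2X/6-31G(d)//B3LYP-D3(BJ)/def2-SVP in the gas phase. The other basis set with that functional brings a barrier that comes to 17.5 kcal/mol in electronic energy above the separated molecules at M06-2X/def2-TZVP//B3LYP-D3(BJ)/def2-SVP in the gas phase. The third functional gives a barrier that comes to 16.9 kcal/mol in electronic energy above the separated molecules at ωB97X-D/6-311+G(d,p)//B3LYP-D3(BJ)/def2-SVP in the gas phase.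

What remains is the energy between the two sides of the drawn reaction, taken in the same order of levels.

The reference here is a -63.7 kcal/mol reaction energy in electronic energy between the separate, relaxed molecules of the two sides at B3LYP-D3(BJ)/def2-SVP in the gas phase. Alongside it stand a -55.1 kcal/mol reaction energy in electronic energy between the separate, relaxed molecules of the two sides at B3LYP/def2-SVP//B3LYP-D3(BJ)/def2-SVP in the gas phase and a -64.7 kcal/mol reaction energy in electronic energy between the separate, relaxed molecules of the two sides at B3LYP-D3(BJ)/6-31G(d)//B3LYP-D3(BJ)/def2-SVP in the gas phase. The calculation then has a -67.7 kcal/mol reaction energy in electronic energy between the separate, relaxed molecules of the two sides at M06-2X/6-31G(d)//B3LYP-D3(BJ)/def2-SVP in the gas phase and a -62.1 kcal/mol reaction energy in electronic energy between the separate, relaxed molecules of the two sides at M06-2X/def2-TZVP//B3LYP-D3(BJ)/def2-SVP in the gas phase. Closing the set is a -66.3 kcal/mol reaction energy in electronic energy between the separate, relaxed molecules of the two sides at ωB97X-D/6-311+G(d,p)//B3LYP-D3(BJ)/def2-SVP in the gas phase.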